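How far along its path does the saddle point of the step `C/[CH:9]=[CH:3]/[CH2:6][SiH2:7]c1cc(F)cc(F)c1>>C[C@H:9]([CH:3]=[CH2:6])[SiH2:7]c1cc(F)cc(F)c1` lie, how does that go with the reaction energy within its class and from class to class, and does this step go with its class?

The bond to be made is Si7-C9, and the bond to be broken is Si7-C6. As drawn, from left to right, this step is a 1,3-silyl shift of an allylsilane.

The reactant, `C/[CH:9]=[CH:3]/[CH2:6][SiH2:7]c1cc(F)cc(F)c1`, has a silicon atom, Si7, that carries two hydrogens, an aryl group and the methylene carbon C6. C6 is joined to C3, and C3 is doubly bonded to C9, and these three carbons make up the allyl unit. C3 carries one hydrogen; C9 carries one hydrogen and a methyl group. The double bond is drawn trans, with the methyl group and C6 on opposite sides of it.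

The aryl group is a ring of six carbons with two fluorine atoms. Each fluorine-bearing ring carbon is separated by one ring carbon from the ring carbon joined to silicon, and one ring carbon also separates the two fluorine-bearing carbons from each other. The bonds of this ring stand outside the list of bonds that change.

In the step, Si7 moves from one end of the allyl unit to the other. Si7-C9 forms and Si7-C6 breaks. C6-C3 rises to a double bond, and C3-C9 drops to a single bond. The product is `[CH2:6]=[CH:3][C@@H:9](C)[SiH2:7]c1cc(F)cc(F)c1`. In it, C6 is a methylene end with two hydrogens, doubly bonded to C3, which still carries its one hydrogen. C9 carries four different groups: Si7, C3, the methyl group and a hydrogen. It is a stereocentre, drawn with one defined configuration, and the reactant has no such centre. Si7 keeps its two hydrogens and its aryl group. The carbon on silicon is a methylene carbon in the reactant and a methyl-bearing carbon with one hydrogen in the product.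

How far a bond has come means the share that it has made of its change in Wiberg bond order between the path's two ends; energies are electronic, at B3LYP-D3(BJ)/def2-SVP, in the gas phase, counted from the minimum at the reactant end of the path. The barrier comes to 48.0 kcal/mol, the reaction energy to +3.4 kcal/mol. The saddle point in numbers: Si7-C9 2.28 Å (bond order 0.29) and Si7-C6 2.33 Å (bond order 0.27). 52%: so far, on the mean, the two forming and breaking bonds have come at the saddle point; over 45 steps of the class, computed alike, the median is 52%, and the middle eight tenths run from 50% to 54%: this step lies inside that span. These steps split at their median reaction energy, +4.2 kcal/mol: the less uphill half has its saddle points at a median of 51%, the other half at 53%: in this class the bonds have come less far at the saddle points of the less uphill steps; this step is of the less uphill half. Three classes computed alike, in the order of their median reaction energies, each with that median and with the median of how far the bonds have come at its saddle points: a 1,3-dipolar cycloaddition of an azomethine ylide to an alkyne, 123 steps: -67.2 kcal/mol, 21%; a transfer of two hydrogens from an amine borane to an imine, 53 steps: -19.8 kcal/mol, 38%; this step's class, 45 steps: +4.2 kcal/mol, 52%. In 0 of every 100 steps of this step's class the bond that stands in Si7-C9's place is further along at the saddle point than the one in Si7-C6's, in 100 the other way round; in 0 the two are level or no call can be made; in this step Si7-C6 is the further along. Eight of ten or more of the steps of this step's class keep within 2 points of its median; allow for as much on a next step of the class; less far the less uphill that next step is.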